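Take the groups on the reacting atoms, as drawn here: `COc1cccc(-[c:5]2[n:4][n:8](C)[c:6](=O)[o:3]2)c1>>COc1cccc([C:5]#[N+:4][N-:8]C)c1.O=[C:6]=[O:3]`. The step drawn here, read from left to right, is a loss of carbon dioxide from a 1,3,4-oxadiazol-2(3H)-one to a nitrile imine. What do you see on the left? The starting molecule has a five-membered ring made of two carbons, two nitrogens and one oxygen. Go round it with the labels. C5 carries the aryl group, a benzene ring with a methoxy group in the meta position to the bond that joins the two rings. N4 stands next to C5 and carries no group of its own. N8 is joined to N4 and carries a methyl group. C6 is joined to N8 and carries a carbonyl oxygen outside the ring. O3 completes the ring, joined to C6 on one side and to C5 on the other.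

Which bonds must break? Two of them: C5-O3 and N8-C6. Can you see what that does to the ring? It divides the ring into two fragments. One holds the three atoms C5, N4 and N8, with the aryl group and the methyl group still in place. The other holds C6 and O3, with the carbonyl oxygen still on C6.

And what is new on the right? C6-O3 rises to a double bond, and C6 now bears two doubly bonded oxygens as a free molecule of carbon dioxide. C5-N4 is drawn as a triple bond, with a positive formal charge on N4 and a negative formal charge on N8.

Counted from the reactant at its lowest located minimum; in this class one molecule passes through the saddle point; all at B3LYP-D3(BJ)/def2-SVP in the gas phase, the geometries and harmonic frequencies too. Zero-point energy is what a molecule's vibrations keep at absolute zero; a barrier takes in its change from starting point to saddle point. 53.5 kcal/mol in electronic energy, 50.4 kcal/mol with zero-point energy: a correction of -3.1 kcal/mol. Four in five of 83 counted reactions of the class show a correction from -3.6 kcal/mol to -3.0 kcal/mol, median -3.3 kcal/mol. What to try on a further reaction of the class: take off 3.3 kcal/mol, allow a margin of 0.3 kcal/mol; at least four cases in five stayed inside that. 53.5 kcal/mol less 3.3 kcal/mol leaves 50.2 kcal/mol; computed: 50.4 kcal/mol; the gap, 0.2 kcal/mol, lies inside the margin.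

How often such an estimate holds was counted on some computed cases of the class; for further cases it may hold less often.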